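`[H]/[N:8]=[C:5](\C)N.C=[CH:6][N:9](C)C`

Which bonds change in the step below, how high is its barrier, and what margin does a further step of its class call for? A methyl group and an amino group sit on C5 of `[H]/[N:8]=[C:5](\C)N`, and C5 is double-bonded to N8, which bears one hydrogen. In `C=[CH:6][N:9](C)C`, C6 is the inner carbon of a vinyl group, with a methylene end and one hydrogen, and the N9 attached to it bears two methyl groups. The step is `[H]/[N:8]=[C:5](\C)N.C=[CH:6][N:9](C)C>>C=[CH:6][NH:8][C:5](C)(N)[N:9](C)C`. The steps classed with this one are steps that start from two molecules, taken from a public data set and computed anew; they share one pattern of bonds with it: two carbon-nitrogen bonds form, a carbon-nitrogen bond breaks and a carbon-nitrogen double bond becomes a single bond. Membership goes by the changing bonds and by which of them share an atom, not by what else the molecules bear; the largest member has 10 non-hydrogen atoms. N9 changes its carbon partner: N9-C6 breaks and N9-C5 forms, so the dimethylamino group stands on C5 and no longer on C6. C6-N8 forms as well, joining the nitrogen of that double bond to the vinyl carbon, and C5-N8 drops to a single bond. At the saddle point the reacting atoms C5, N8, C6 and N9 make up a ring of four atoms. New in the product are N9-C5 and C6-N8: C5 now bears the methyl group, the amino group, N9 and N8 through four single bonds, N8 bears one hydrogen between C5 and C6, and C6 carries the methylene end through its double bond. One level throughout, B3LYP-D3(BJ)/def2-SVP, geometries and harmonic frequencies included; 298.15 K, ideal gases at 1 atm each; in this class two molecules meet at the saddle point; each barrier is taken from the separated molecules. To the electronic barrier are added the changes in zero-point energy and thermal enthalpy and the entropy term, which is minus the temperature times the change in entropy. This step's barrier is 64.3 kcal/mol in electronic energy and 78.6 kcal/mol in free energy: a correction of +14.3 kcal/mol. Two molecules become one unit at the saddle point, so free motion turns into vibration: the entropy term alone comes to +14.7 kcal/mol. Among 102 steps of this class the correction runs from +12.0 kcal/mol to +15.1 kcal/mol in four cases of five, with +13.9 kcal/mol as its median; the step told here lies inside that range. For a further step of the class: its electronic barrier plus 13.9 kcal/mol, margin 1.9 kcal/mol: enough in at least four of five counted steps. This step's own sum, 78.2 kcal/mol, misses the computed 78.6 kcal/mol by 0.4 kcal/mol: inside the margin.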